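The bonds to be made and broken are read from the drawn reaction, `C/[CH:3]=[CH:6]/[CH:8]=[CH:4]/Cl.COC(=O)[CH:7]=[CH2:1]>>COC(=O)[C@@H:7]1[C@H:3](C)[CH:6]=[CH:8][C@H:4](Cl)[CH2:1]1`. The step drawn here, read from left to right, is a Diels-Alder reaction. C3-C7 and C4-C1 are the two new bonds, and the drawing shows no pair of atoms losing its bond altogether. The left side holds two molecules. The diene `C/[CH:3]=[CH:6]/[CH:8]=[CH:4]/Cl` is an open chain of five carbons: a methyl group stands on C3, a chlorine stands on C4, and the double bonds C3-C6 and C8-C4 are both drawn trans, joined by the single bond C6-C8. The dienophile `[CH2:1]=[CH:7]C(=O)OC` is methyl acrylate, in which the methylene end C1 is doubly bonded to C7, and C7 bears the methoxycarbonyl group. The right side holds one molecule, `COC(=O)[C@H:7]1[CH2:1][C@@H:4](Cl)[CH:8]=[CH:6][C@H:3]1C`, a ring of six carbons running C7, C3, C6, C8, C4, C1. C3-C6 drops to a single bond, C8-C4 drops to a single bond and C7-C1 drops to a single bond, while C6-C8 rises to a double bond. C7, C3 and C4 are stereocentres of the ring, each drawn with a defined configuration. Both levels are run on one set of geometries, from B3LYP-D3(BJ)/def2-SVP; the energies are electronic, in the gas phase; reaction energies are differences between the separate, relaxed molecules of the two sides. For this step the calculation gives a reaction energy of -41.6 kcal/mol at M06-2X/def2-TZVP and of -44.2 kcal/mol at ωB97M-V/def2-TZVP; that is a shift of -2.6 kcal/mol. Within the class, over 4,069 counted steps, the median shift is -2.7 kcal/mol and eight of ten fall between -4.1 kcal/mol and -1.8 kcal/mol; this step, one of those counted, lies inside that span. For a further step in this class, its reaction energy at M06-2X/def2-TZVP less 2.7 kcal/mol stands for the one at ωB97M-V/def2-TZVP, give or take 1.4 kcal/mol (how far the span above reaches from its median); it is the shift's spread that the margin measures: how near either level comes to the true value is another matter. For this step the rule yields -41.6 kcal/mol less 2.7 kcal/mol, that is -44.3 kcal/mol, where ωB97M-V/def2-TZVP gives -44.2 kcal/mol, a gap of 0.1 kcal/mol, inside the margin.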